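`C[C:3](C)=[S+:8][O-:4].C[C:6]#[C:9]c1ccc([N+](=O)[O-])cc1`

Bonds to make, C3-C6 and O4-C9, read straight off the drawing: `C[C:3](C)=[S+:8][O-:4].C[C:6]#[C:9]c1ccc([N+](=O)[O-])cc1>>C[C:3]1(C)[S:8][O:4][C:9](c2ccc([N+](=O)[O-])cc2)=[C:6]1C`.

The step drawn here, read from left to right, is a 1,3-dipolar cycloaddition of a sulfine (a thiocarbonyl oxide) to an alkyne.

Left side, the sulfine `C[C:3](C)=[S+:8][O-:4]`: C3 carries two methyl groups and is double-bonded to S8, and S8 carries O4. The drawing puts a formal plus on S8 and a formal minus on O4. The two ends that take up new bonds are C3 and O4, with S8 between them. The alkyne `C[C:6]#[C:9]c1ccc([N+](=O)[O-])cc1` has a methyl group on C6 and a nitrophenyl ring on C9, with the nitro group para to the ring carbon bonded to C9. C6-C9 is its triple bond.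

Right side, the product `C[C:6]1=[C:9](c2ccc([N+](=O)[O-])cc2)[O:4][S:8][C:3]1(C)C`: a five-membered ring with sulfur and oxygen as neighbours. Going round it gives C3, S8, O4, C9, C6, and back to C3. O4 ends up on C9, the carbon with the nitrophenyl ring, and C3 ends up on C6, the carbon with the methyl group. C3-S8 drops to a single bond, and the formal charges on S8 and O4 are gone. C6-C9 is a double bond here, the one double bond of the new ring.

Neighbour count: C3 has three on the left and four on the right, C6 and C9 each have two on the left and three on the right, and O4 has one on the left and two on the right. Every atom of both reactants is in the one product molecule.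

The two levels differ in how the energy is computed, not in the structures: the geometries are those of B3LYP-D3(BJ)/def2-SVP; reaction energies are differences between the separate, relaxed molecules of the two sides; the comparison is of electronic energies in the gas phase.

This step's reaction energy reads -44.1 kcal/mol at B3LYP/def2-SVP and -54.2 kcal/mol at B3LYP-D3(BJ)/def2-SVP; the shift is -10.1 kcal/mol.

Over 679 counted steps of this class, the median shift is -8.7 kcal/mol and eight of ten fall between -10.6 kcal/mol and -6.5 kcal/mol; this step, one of those counted, lies inside that span.

For a further step in this class, the reaction energy at B3LYP-D3(BJ)/def2-SVP is estimated as the one at B3LYP/def2-SVP less 8.7 kcal/mol, with a margin of 2.2 kcal/mol (how far that span reaches from its median); the margin tells how well the one level can stand in for the other in this class, not how accurate either is.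

Worked on this step, -44.1 kcal/mol less 8.7 kcal/mol makes -52.8 kcal/mol; at B3LYP-D3(BJ)/def2-SVP the calculation gives -54.2 kcal/mol; the two values lie 1.4 kcal/mol apart, inside the margin. The def2-SVP basis is too small for the bonds of oxidised sulfur. With the geometries unchanged, a better level, ωB97M-V/def2-TZVP, gives this step a reaction energy of -44.7 kcal/mol.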